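What do the drawn structures say before any energy is asked for? In `C[CH:5]=[O:7]` the carbonyl carbon C5 carries a methyl group and a hydrogen and is double-bonded to O7. In `N[N:1](N)[CH3:6]` the central nitrogen N1 carries two amino groups and the methyl carbon C6. In the product `C[C@@H:5]([O:7][CH3:6])[N:1](N)N` N1 sits on C5 and the methyl carbon C6 sits on O7. Reading one side against the other gives the list of changes: N1-C5 forms, C6-O7 forms, C6-N1 breaks, and C5-O7 drops to a single bond. At the saddle point the reacting atoms N1, C5, O7 and C6 form a ring of four atoms.

A methyl group has to leave nitrogen and arrive at oxygen in the same step in which the nitrogen attaches to carbon. How high is the barrier for that? A number means nothing until its convention is fixed, and the convention is this: unless something else is named, an energy here is an electronic energy at B3LYP-D3(BJ)/def2-SVP in the gas phase, and a barrier is counted from the separated molecules. On the geometry's own level the optimised structures yield a barrier in electronic energy above the separated molecules at B3LYP-D3(BJ)/def2-SVP in the gas phase that comes to 55.5 kcal/mol.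

How does that figure look when other levels are applied as single points to the same set of optimised structures? Take away the correction term in the name and keep the rest, and the calculation finds a barrier in electronic energy above the separated molecules at B3LYP/def2-SVP//B3LYP-D3(BJ)/def2-SVP in the gas phase that comes to 61.6 kcal/mol. What shift is that against the starting level? In electronic energy in the gas phase, the change from B3LYP-D3(BJ)/def2-SVP to B3LYP/def2-SVP//B3LYP-D3(BJ)/def2-SVP raises the barrier, counted from the separated molecules, by 6.1 kcal/mol.

What does the remaining level make of this saddle point? Here the single points return a barrier in electronic energy above the separated molecules at M06-2X/def2-TZVP//B3LYP-D3(BJ)/def2-SVP in the gas phase that comes to 61.3 kcal/mol. Set against the geometry's own level, in electronic energy in the gas phase, the change from B3LYP-D3(BJ)/def2-SVP to M06-2X/def2-TZVP//B3LYP-D3(BJ)/def2-SVP raises the barrier, counted from the separated molecules, by 5.9 kcal/mol.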